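How high is the barrier for `C[S:5]C.C1CCC([CH2:9][Br:7])C1>>C[S+:5](C)[CH2:9]C1CCCC1.[Br-:7]`, and what does its transition state look like?

Let us take this patiently, and start with a forecaster who could see only the structures, the bonds that change, the level, the medium and your question; it could see no number of the calculation. The step drawn here, read from left to right, is a bimolecular alkylation of a sulfide by an alkyl halide to a sulfonium salt. Partner A is `C[S:5]C`, which bears S5, and partner B is `[Br:7][CH2:9]C1CCCC1`, which bears Br7 and C9. In partner A, S5 sits between two methyl groups. In partner B, C9 is a methylene carbon that carries Br7 and is joined to a ring carbon. That ring has five members, all of them carbon. Across the arrow, S5-C9 forms and C9-Br7 breaks, which leaves a positive charge on S5 and Br7 alone as bromide.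

From these structures the forecaster reasoned that S5 would attack C9 from the side opposite Br7. The forecaster judged sulfur a good nucleophile and bromide a good leaving group. It reasoned that the polar medium would ease a step that should create charge. The forecaster argued that the ring carbon beside C9 would hinder the backside approach, but it judged that penalty to be limited because the ring should be flexible. It pictured S5-C9 and C9-Br7 as comparably stretched at the transition state. It concluded that the transition state would be central. It then guessed one value for the barrier and one length for each of the two bonds.

Now let us turn to the calculation. Energies are given in electronic energy at ωB97M-V/def2-TZVP//B3LYP-D3(BJ)/ma-def2-SVP (with p functions on hydrogen) in a conductor-like polarizable continuum model of acetonitrile, unless something else is named, and a barrier is counted from the complex of the two partners; the geometries were optimised in that medium too. The path has a single stage. The transition state has a single imaginary frequency of 331i cm-1.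

Take the breaking bond to begin with. The calculation has C9-Br7 measuring 2.00 Å at the reactant end of the path. The optimised transition state has C9-Br7 measuring 2.53 Å at the transition state. The forecast of 2.42 Å for C9-Br7 was 0.11 Å too short, which counts as a hit.

The forming bond comes next. The path ends with S5-C9 measuring 1.84 Å at the product end of the path. The optimised transition state has S5-C9 measuring 2.61 Å at the transition state. The forecast of 2.45 Å for S5-C9 was 0.16 Å too short.

Lengths are one measure, and electrons give another. The charges are IAO charges and the bond orders are of Wiberg's kind, in the IAO basis, at B3LYP-D3(BJ)/ma-def2-SVP (with p functions on hydrogen). The computed structure has a bond order of 0.31 for S5-C9 at the transition state and a bond order of 0.47 for C9-Br7. S5-C9 has covered 32% of the way to its product bond order, and C9-Br7 has covered 50% of the way to its product bond order. On average the two forming and breaking bonds stand at 41% of their change in bond order, and the calculation gives a synchronicity of 0.77 at the transition state. The blind forecast that the transition state would be central holds: this is a central transition state.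

Where does the charge go on the way there? Partner A has given up 0.26 e of charge at the transition state, and partner B has taken up 0.26 e of charge at the transition state. On the leaving atom the calculation has a charge of -0.16 e on Br7 at the reactant end of the path, and then a charge of -0.63 e on Br7 at the transition state.

Which pair of frontier orbitals lies closer? The gap from the HOMO of partner A to the LUMO of partner B at B3LYP-D3(BJ)/ma-def2-SVP (with p functions on hydrogen), 5.7 eV, is smaller than the gap from the HOMO of partner B to the LUMO of partner A at B3LYP-D3(BJ)/ma-def2-SVP (with p functions on hydrogen), 8.1 eV.

Now for the energy, beginning with what distortion and interaction contribute. The 0.1 kcal/mol of electronic energy to distort partner A, the 22.8 kcal/mol of electronic energy to distort partner B and the electronic interaction energy of -11.3 kcal/mol between them add up to the barrier of 11.6 kcal/mol in electronic energy above the separated molecules at B3LYP-D3(BJ)/ma-def2-SVP (with p functions on hydrogen) in a conductor-like polarizable continuum model of acetonitrile. For the step as a whole there is a reaction energy in electronic energy between the minima at the two ends of the path at ωB97M-V/def2-TZVP//B3LYP-D3(BJ)/ma-def2-SVP (with p functions on hydrogen) in a conductor-like polarizable continuum model of acetonitrile that comes to -9.3 kcal/mol. That leaves the height you asked about, and the calculation gives a barrier of 21.8 kcal/mol in electronic energy above the complex of the two partners at ωB97M-V/def2-TZVP//B3LYP-D3(BJ)/ma-def2-SVP (with p functions on hydrogen) in a conductor-like polarizable continuum model of acetonitrile. The blind forecast of 20.5 kcal/mol for the barrier in electronic energy above the complex of the two partners at ωB97M-V/def2-TZVP//B3LYP-D3(BJ)/ma-def2-SVP (with p functions on hydrogen) in a conductor-like polarizable continuum model of acetonitrile was 1.3 kcal/mol too low, which counts as a hit.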